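Let us put on the board what the forecaster looked at: `c1c(nccc1)[C@@H]1CCN(C1)C(/[CH:1]=[CH:2]/c1cnc(NC(C)=O)cc1)=O.[CH:8]1C[CH:4]=[CH:6][CH:7]=1>>N1(C(=O)[C@H:1]2[C@H:2](c3cnc(cc3)NC(C)=O)[C@H:8]3C[C@@H:4]2[CH:6]=[CH:7]3)CC[C@@H](c2ncccc2)C1`. The forecaster thought that the alkene of the substrate would be only modestly activated. The forecaster was given the structures, the bonds that change, the method and the questions, but no number.

The forecaster reasoned that an amide carbonyl would be a weaker acceptor than an ester or ketone carbonyl because the nitrogen lone pair would donate into it. It expected the aryl group at C2 to stand in the way and to lose its conjugation with the alkene at the transition state. The electron-poor pyridine ring should help slightly, but the acylamino group on it should offset part of that help. The forecaster concluded that the barrier would lie above that of a simple acrylate. It argued that the attraction between the stacked partners would have to be partly reorganised, and it expected this to raise the number as well. It expected nothing further to lower the barrier in the gas phase.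

On the two new bonds, the forecaster reasoned that the carbonyl would polarise the alkene and make C2 the more electrophilic end, which would favour earlier bonding at C2-C8. It expected the aryl group at C2 to work against this and to favour bonding at C1. The forecaster concluded that these effects would largely cancel, and that the transition state should be only mildly uneven, with C2-C8 slightly the shorter of the two.

As drawn, the step is a Diels-Alder reaction. On the board, C2-C8 and C1-C4 are the new bonds between the partners. C2-C1, C8-C7 and C6-C4 each drop to a single bond, and C7-C6 turns into a double bond.

Now we want numbers. The source of both energies and geometries is OrbMol v2 (a neural network potential). The potential aims to copy ωB97M-V/def2-TZVPD. A small network trained on similar steps at the potential's target DFT level corrected geometries and energies alike. Gas-phase electronic energy is meant, measured from the complex of the two partners.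

How high is the step? For this step the calculation returns a barrier that comes to 20.0 kcal/mol. The blind forecast of 24.0 kcal/mol for the barrier lies 4.0 kcal/mol over the calculated value. The barrier starts from one arrangement and conformer of the partners, and a lower one may exist.

On the product side we write down a -19.8 kcal/mol reaction energy, from one end of the path to the other. There we find C2-C8 measuring 1.57 Å in the path's last minimum and C1-C4 at 1.57 Å in the path's last minimum.

How far have the bonds changed at the saddle point? GFN2-xTB provided the Wiberg bond orders and the charges. The two new bonds show a C2-C8 bond order of 0.33 at the transition state and a C1-C4 bond order of 0.32. In the alkene we read a C2-C1 bond order of 1.43. In the ring of the cyclopentadiene we read a C8-C7 bond order of 1.44, a C7-C6 bond order of 1.41 and a C6-C4 bond order of 1.46. Between the partners, the substrate has taken up electron density at the saddle point, and the cyclopentadiene has given up electron density at the saddle point.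

We come to the lengths of the new bonds. On the pyridine side we have C2-C8 measuring 2.17 Å in the transition state. The guess of 2.18 Å for C2-C8 is 0.01 Å longer than the calculated value. On the carbonyl side we have C1-C4 at 2.23 Å in the transition state. The guess of 2.27 Å for C1-C4 is 0.04 Å longer than the calculated value. The carbonyl group on the alkene lies away from the diene (exo), and the other approach is not told here.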